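`C[N+:5]([B-:2](F)(F)[CH2:3][C:7](c1cccc(C#N)c1)=[CH2:1])=[CH2:6]>>C[N:5]([B:2](F)F)[CH2:6][CH2:1][C:7](c1cccc(C#N)c1)=[CH2:3]` is the 3-cyanophenyl member and `C[N+:5]([B-:2](F)(F)[CH2:3][C:7](c1ccco1)=[CH2:1])=[CH2:6]>>C[N:5]([B:2](F)F)[CH2:6][CH2:1][C:7](c1ccco1)=[CH2:3]` is the 2-furyl member. The two reactions drawn here belong to one class: read from left to right, each is a transfer of the allyl group from boron to the imine carbon within the adduct of an allylborane with an imine, over a ring of six, giving an aminoborane.

One swap between the two drawings: the group on C7. The 3-cyanophenyl member carries a benzene ring there, with its cyano group meta to the ring carbon attached to C7. The 2-furyl member carries a five-membered ring with one oxygen, attached to C7 through the ring carbon next to that oxygen.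

All the rest is drawn alike. Each reactant is a chain: the terminal methylene C1 is double-bonded to C7, C7 is joined to the methylene C3, and C3 is bonded to B2. B2 also holds two fluorines and is bonded to N5. N5 bears a methyl group and is double-bonded to the methylene C6. N5 has a positive formal charge and B2 a negative one, so each reactant is neutral overall.

In both members the new bond C1-C6 forms and C3-B2 breaks. C1-C7 drops to a single bond, C7-C3 rises to a double bond, and N5-C6 drops to a single bond. B2 stays bonded to N5.

C7, the atom with the swapped group, keeps its three neighbours. It is bonded directly to C1 and C3, the carbons of the bond that forms and the bond that breaks.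

Each product is a neutral aminoborane: N5 holds the methyl group, B2 and C6, B2 keeps its two fluorines, C6 is joined to C1, and C1 to C7. C3 is now a terminal methylene double-bonded to C7.

The two barriers have the same kind of zero: the reactant at its lowest located minimum; each structure is the one optimised at B3LYP-D3(BJ)/def2-SVP, whatever the level of its energy; gaps of 1.0 kcal/mol or less are left uncalled; the numbers compared are electronic energies in the gas phase. The 3-cyanophenyl member comes to a barrier of 8.0 kcal/mol at M06-2X/def2-TZVP, the 2-furyl member to one of 6.6 kcal/mol: the two lie 1.4 kcal/mol apart, and the 2-furyl member has the lower barrier. At ωB97M-V/def2-TZVP the barrier is 8.9 kcal/mol for the 3-cyanophenyl member and 7.0 kcal/mol for the 2-furyl member; the 2-furyl member's is the lower by 1.9 kcal/mol. Between M06-2X/def2-TZVP and ωB97M-V/def2-TZVP the two barriers move by +0.9 kcal/mol (the 3-cyanophenyl member) and +0.4 kcal/mol (the 2-furyl member); taken as the 2-furyl member's barrier less the 3-cyanophenyl member's, the gap is -1.4 kcal/mol at M06-2X/def2-TZVP and -1.9 kcal/mol at ωB97M-V/def2-TZVP, a move of 0.5 kcal/mol. With 182 pairs of 134 reactions of this class counted, a single barrier moves by a median of 0.9 kcal/mol, the gap of a pair by a median of 0.2 kcal/mol, signs left aside; eight of ten gaps stay within 0.4 kcal/mol; 130 of the pairs have a gap that is called at M06-2X/def2-TZVP: at ωB97M-V/def2-TZVP the order is kept in 127 of these, turned round in none and too close to call in 3; this pair is one of those counted. When a further pair of the class is taken up, the gap at ωB97M-V/def2-TZVP is estimated as the gap at M06-2X/def2-TZVP, plus or minus 0.4 kcal/mol in eight cases of ten; against a gap's 0.2 kcal/mol, a barrier's own median move is 0.9 kcal/mol: twice as much or more; how true either level is lies outside these numbers. This pair's gap moves by 0.5 kcal/mol, beyond the allowance of 0.4 kcal/mol; the order of the two holds, with the 2-furyl member the lower at M06-2X/def2-TZVP as at ωB97M-V/def2-TZVP.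

How often such an estimate holds was counted on some computed cases of the class; for further cases it may hold less often.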